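Five atoms carry this step, and the labelled drawing names them: `C[C:7](C#N)=[N+:9]=[N-:4].CC/[CH:8]=[N:1]/C>>CC[C@@H:8]1[C@:7](C)(C#N)[N:9]=[N:4][N:1]1C`. The step drawn here, read from left to right, is a 1,3-dipolar cycloaddition of a diazo compound to an imine.

Count them before believing anything. C7, N9 and N4 lie in a row in `C[C:7](C#N)=[N+:9]=[N-:4]`: C7 bears a methyl group and the cyano group, N9 carries the formal positive charge and N4 the formal negative one. C8 and N1 are the two ends of the double bond in `CC/[CH:8]=[N:1]/C`: C8 bears an ethyl group and one hydrogen, N1 a methyl group. The product as drawn is `CC[C@H:8]1[N:1](C)[N:4]=[N:9][C@@:7]1(C)C#N`, with no formal charge on any atom. Two bonds form: C7-C8 and N4-N1. The ring closes through C7, N9, N4, N1 and C8, five atoms in all. In that ring, C7 still bears the methyl and cyano groups, C8 the ethyl group and N1 the methyl group. C7-N9 drops to a single bond, and C8-N1 drops to a single bond. Between N9 and N4 the drawing shows a double bond on both sides of the arrow. C7 and C8 are stereocentres in the drawn product.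

Distances and energies lie outside any drawing and have to come from the calculation. Its terms come first: energies are given in electronic energy at B3LYP-D3(BJ)/def2-SVP in the gas phase and a barrier is counted from the complex of the two partners, unless something else is named. By bond order is meant the Wiberg bond order in the IAO basis, by charge the IAO charge.

A sceptic wants the atoms that get new partners in view: C7 and C8, N4 and N1. How far apart do they stand at the start of the stretch in which the bonds change? 1% of the way along the stretch of the path in which the bonds change, the electronic energy at B3LYP-D3(BJ)/def2-SVP in the gas phase lies 12.6 kcal/mol above the complex of the two partners; C7-C8 measures 2.59 Å (bond order 0.06), N4-N1 measures 2.49 Å (0.05).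

Those are the pairs to keep watching: C7-C8 and N4-N1. Where does the transition state lie? 41% of the stretch of the path in which the bonds change lies before the transition state. How high does it stand? The calculation gives a 25.5 kcal/mol barrier above the complex of the two partners, in electronic energy at B3LYP-D3(BJ)/def2-SVP in the gas phase. Beside it stands a 26.7 kcal/mol barrier above the complex of the two partners, in electronic energy at ωB97M-V/def2-TZVP//B3LYP-D3(BJ)/def2-SVP in the gas phase. How far have the bond changes come at that transition state? Judged by how far the bond changes have come at the transition state, 38% on average (under 40% early, over 60% late), the transition state is early; the per cent of the stretch says where it lies on the way, which is another measure. The path runs in one stage.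

Back to C7-C8 and N4-N1: what do they measure at a point past the transition state? 77% of the way along the stretch of the path in which the bonds change, the electronic energy at B3LYP-D3(BJ)/def2-SVP in the gas phase lies 6.9 kcal/mol above the complex of the two partners; C7-C8 measures 1.71 Å (bond order 0.86), N4-N1 measures 1.69 Å (0.83). The point at 77% of that stretch is not the path's end: its energy stands 22.4 kcal/mol above the minimum at the product end of the path. The step comes out at a -15.5 kcal/mol reaction energy between the minima at the two ends of the path, in electronic energy at B3LYP-D3(BJ)/def2-SVP in the gas phase.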